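Start with the bonds you have to make and break in `C[C:4](Cl)=[CH2:2].N#Cc1cccc([C:7](=[O:3])[O:5][OH:9])c1>>C[C@:4]1(Cl)[CH2:2][O:9]1.N#Cc1cccc([C:7]([OH:3])=[O:5])c1`: C2-O9, C4-O9 and H9-O3 form, while O9-H9 and O9-O5 break. Now read the two sides. In `[CH2:2]=[C:4](C)Cl`, C2 and C4 are joined by a double bond, and in `N#Cc1cccc([C:7](=[O:3])[O:5][OH:9])c1`, O9 is bonded to O5 and H9. In `C[C@:4]1(Cl)[CH2:2][O:9]1`, O9 is bonded to both C2 and C4, and C2-C4 drops to a single bond. On the acid side, H9 ends up on O3 in `N#Cc1cccc([C:7](=[O:5])[OH:3])c1`, where O5-C7 rises to a double bond and C7-O3 drops to a single bond.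

The step drawn here, read from left to right, is an epoxidation of an alkene by a peracid (the Prilezhaev reaction).

So how high is the barrier of this step? And when you quote it, what exactly are you quoting: which kind of energy, and from which level of theory? We need a convention to begin with: what follows is electronic energy at ωB97M-V/def2-TZVP on geometries from B3LYP-D3(BJ)/def2-SVP in the gas phase wherever nothing else is named, with each barrier counted from the separated molecules. On that footing, the step faces a 23.2 kcal/mol barrier in electronic energy above the separated molecules at ωB97M-V/def2-TZVP//B3LYP-D3(BJ)/def2-SVP in the gas phase.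

Now walk through the kinds of energy, keeping the same saddle point. What happens with zero-point energy? The step shows a 23.0 kcal/mol barrier in electronic energy with zero-point energy above the separated molecules at ωB97M-V/def2-TZVP//B3LYP-D3(BJ)/def2-SVP in the gas phase. Enthalpy comes next, with a 23.1 kcal/mol barrier in enthalpy above the separated molecules at ωB97M-V/def2-TZVP//B3LYP-D3(BJ)/def2-SVP in the gas phase. Then you reach free energy, and the calculation has a 34.0 kcal/mol barrier in free energy (harmonic, 1 atm) above the separated molecules at ωB97M-V/def2-TZVP//B3LYP-D3(BJ)/def2-SVP in the gas phase. Change the treatment of the low modes, and the figure is a 35.8 kcal/mol barrier in free energy (low modes after Grimme, 1 atm) above the separated molecules at ωB97M-V/def2-TZVP//B3LYP-D3(BJ)/def2-SVP in the gas phase.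

What is left? The standard state of a dissolved species is the fixed concentration at which its free energy is counted. On that footing, the harmonic treatment comes to a 32.1 kcal/mol barrier in free energy (harmonic, 1 M) above the separated molecules at ωB97M-V/def2-TZVP//B3LYP-D3(BJ)/def2-SVP in the gas phase. The low-mode treatment comes to a 33.9 kcal/mol barrier in free energy (low modes after Grimme, 1 M) above the separated molecules at ωB97M-V/def2-TZVP//B3LYP-D3(BJ)/def2-SVP in the gas phase.

Next, hold the geometries still and vary the method. Keeping the structures of the saddle point and of the minima on both sides as B3LYP-D3(BJ)/def2-SVP gave them, the barrier in electronic energy above the separated molecules in the gas phase is 12.2 kcal/mol at B3LYP-D3(BJ)/def2-SVP, 13.2 kcal/mol at B3LYP-D3(BJ)/def2-TZVP, 25.3 kcal/mol at M06-2X/6-31G(d), 22.3 kcal/mol at ωB97X-D/def2-SVP and 23.2 kcal/mol at ωB97M-V/def2-TZVP. What does each change look like against the level that supplied the geometries? Take one functional. In electronic energy in the gas phase, the change from B3LYP-D3(BJ)/def2-SVP to M06-2X/6-31G(d)//B3LYP-D3(BJ)/def2-SVP raises the barrier, counted from the separated molecules, by 13.1 kcal/mol. And the other functional? In electronic energy in the gas phase, the change from B3LYP-D3(BJ)/def2-SVP to ωB97X-D/def2-SVP//B3LYP-D3(BJ)/def2-SVP raises the barrier, counted from the separated molecules, by 10.1 kcal/mol.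

Where does the step lead? The path has a -59.1 kcal/mol reaction energy in electronic energy between the minima at the two ends of the path at B3LYP-D3(BJ)/def2-SVP in the gas phase. It also has a -58.4 kcal/mol reaction energy in electronic energy between the minima at the two ends of the path at ωB97M-V/def2-TZVP//B3LYP-D3(BJ)/def2-SVP in the gas phase.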